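What does this bicyclic boron compound turn into, and which bonds are involved?

Look at the drawing: `COB(OC)[C:2]1=[CH:4][C@@:8]2(Cl)[C:7](=O)[O:10][C@@H:6]1[CH:3]=[CH:5]2>>O=[C:7]=[O:10].COB(OC)[c:2]1[cH:6][cH:3][cH:5][c:8](Cl)[cH:4]1`. In the reactant, the bridgehead C8 carries a chlorine atom and the bridgehead C6 carries a hydrogen. C7 is a carbonyl carbon bonded to C8 and to the ring oxygen O10, and O10 is bonded to C6. C2, next to C6, carries a dimethoxyboryl group through its boron atom, and C4, next to C8, carries a hydrogen.

The step drawn here, read from left to right, is a retro-Diels-Alder loss of carbon dioxide from the bicyclic adduct of a 2-pyrone and an alkyne.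

The reactant is a lactone. C7 and O10 make up one of three two-atom bridges between C8 and C6; the other two are the double bonds C4-C2 and C5-C3. Any two of these bridges close a six-membered ring with the bridgeheads.

The product side holds two molecules. One is carbon dioxide, built from C7, O10 and the carbonyl oxygen. The other is a benzene ring whose six carbons run C2, C6, C3, C5, C8, C4, with the dimethoxyboryl group on C2 and chlorine on C8, and with C4 between those two carbons.

Two bonds are gone on the product side: C8-C7 and C6-O10 break. No new bond joins two atoms that are unbonded in the reactant. O10-C7 rises to a double bond. C8-C5, C8-C4, C3-C6 and C6-C2, drawn single in the reactant, gain double-bond character as bonds of the benzene ring. C5-C3 and C4-C2, drawn double in the reactant, are bonds of that same ring in the product.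

Electronic energies in the gas phase are used throughout; one set of geometries, optimised at B3LYP-D3(BJ)/def2-SVP, serves both levels; by reaction energy is meant the difference between the separate, relaxed molecules of the two sides.

This step's reaction energy is -48.6 kcal/mol at B3LYP-D3(BJ)/def2-SVP and -53.9 kcal/mol at B3LYP-D3(BJ)/def2-TZVP: the reaction energy shifts by -5.3 kcal/mol.

Over 367 counted steps of this class, the median shift is -5.2 kcal/mol, with eight of ten between -6.1 kcal/mol and -4.8 kcal/mol; this step is among those counted and lies inside that span.

On a further step of the class, take 5.2 kcal/mol off its reaction energy at B3LYP-D3(BJ)/def2-SVP to estimate the one at B3LYP-D3(BJ)/def2-TZVP, allowing 0.9 kcal/mol, as far as that span reaches from the median; it is the shift's spread that the margin measures: how near either level comes to the true value is another matter.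

This step by the rule: -48.6 kcal/mol less 5.2 kcal/mol comes to -53.8 kcal/mol; at B3LYP-D3(BJ)/def2-TZVP the calculation gives -53.9 kcal/mol, a gap of 0.1 kcal/mol, inside the margin. B3LYP-D3(BJ)/def2-TZVP puts this step's reaction energy too low: on the same geometries ωB97M-V/def2-TZVP gives -44.4 kcal/mol.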